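A: A forecaster would see the structures, the bonds that change, the level and the medium, and it would see no number of the calculation.

B: Which structures?

A: This step: `C[Si:1](C)(C)[C:2](c1ccco1)=[O:5]>>C[Si:1](C)(C)[O:5][C:2]c1ccco1`. The step drawn here, read from left to right, is a 1,2-shift of silicon from carbon to oxygen in an acylsilane.

B: What can be read off the drawing?

A: Si1 carries three methyl groups, and C2 carries a furan ring. Si1-O5 forms, Si1-C2 breaks, and C2-O5 drops to a single bond. C2 ends up with two neighbours.

B: What should silicon gain from the exchange?

A: The forecaster reasoned that silicon bonded to oxygen much more strongly than to carbon. It argued that the product was still a singlet carbene, a high-energy species, so the step should run uphill.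

B: Could the substituents soften that?

A: The forecaster thought that the furan ring and the siloxy oxygen would donate into the empty orbital at C2. That donation should lower both the product and the barrier.

B: What look of the saddle point should come from this?

A: The forecaster concluded that an uphill step to a reactive product should have a late transition state, one that would resemble the product. Si1-C2 should be largely broken and stretched well beyond its normal length, and Si1-O5 should be short already, close to a normal single bond.

B: Did that reasoning end in figures?

A: The forecaster guessed a value for the barrier, and it guessed a value for each of the two distances at the saddle point.

B: Then the energies.

A: Unless something else is named, an energy here is an electronic energy at ωB97M-V/def2-TZVP on geometries from B3LYP-D3(BJ)/def2-SVP in the gas phase, and a barrier is counted from the reactant at its lowest located minimum.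

B: How far apart do the two ends of the step lie?

A: The calculation separates them by a 20.7 kcal/mol reaction energy in electronic energy between the separate, relaxed molecules of the two sides at ωB97M-V/def2-TZVP//B3LYP-D3(BJ)/def2-SVP in the gas phase.

B: And the climb to the saddle point?

A: The path has to cross a barrier in electronic energy above the reactant at its lowest located minimum at ωB97M-V/def2-TZVP//B3LYP-D3(BJ)/def2-SVP in the gas phase that comes to 29.7 kcal/mol. The blind forecast of 30.0 kcal/mol for the barrier in electronic energy above the reactant at its lowest located minimum at ωB97M-V/def2-TZVP//B3LYP-D3(BJ)/def2-SVP in the gas phase was 0.3 kcal/mol too high, which counts as a hit.

B: Next the distances, starting with the bond that breaks.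

A: The optimised structures have Si1-C2 measuring 1.95 Å at the reactant end of the path and Si1-C2 measuring 2.00 Å at the transition state. The forecast of 2.25 Å for Si1-C2 was 0.25 Å too long.

B: And the bond that forms?

A: The computed path ends with Si1-O5 measuring 1.74 Å at the product end of the path, and its saddle point has Si1-O5 measuring 1.90 Å at the transition state. The forecast of 1.95 Å for Si1-O5 was 0.05 Å too long, which counts as a hit.

B: What do the electrons do on the way up?

A: The bond orders are of Wiberg's kind, in the IAO basis and the charges are IAO charges, at B3LYP-D3(BJ)/def2-SVP. Silicon goes from 1.04 e on Si1 at the reactant end of the path to 1.23 e on Si1 at the transition state. Its new partner goes from -0.40 e on O5 at the reactant end of the path to -0.47 e on O5 at the transition state, and the carbon it leaves goes from 0.09 e on C2 at the reactant end of the path to -0.01 e on C2 at the transition state.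

B: What bonding does the saddle point carry?

A: Its structure has an Si1-O5 bond order of 0.38 and an Si1-C2 bond order of 0.52. The carbonyl link stands at a C2-O5 bond order of 1.54.

B: How far have the two drawn bonds travelled?

A: Si1-O5 has covered 53% of the way to its product bond order. In the same structure, Si1-C2 has covered 38% of the way to its product bond order. On average the two forming and breaking bonds stand at 46% of their change in bond order, and the calculation assigns a synchronicity of 0.84 at the transition state.

B: Is there any intermediate stop along the way?

A: Along the path the bonds change in one stage. On the character of the saddle point, the blind forecast that the transition state would be late does not hold: the saddle point is central.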